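The forecaster pictured everything happening in one move on seeing `c1c(C2OCCO2)[cH:10][cH:2][cH:9][c:7]1[O:3][CH2:8][CH:4]=[CH2:11]>>C1=C(C2OCCO2)[CH:10]=[CH:2][C@H:9]([CH2:11][CH:4]=[CH2:8])[C:7]1=[O:3]`.

As drawn, from left to right, this step is a Claisen-type [3,3]-sigmatropic rearrangement of an allyl vinyl or allyl aryl ether, sulfide or amine.

Reading the drawing: a six-membered aromatic carbon ring carries the ether oxygen O3 on C7, and C9 is a ring neighbour of C7. O3 holds the allyl chain through C8, and the chain runs on through C4 to the terminal alkene carbon C11. A five-membered cyclic acetal hangs on the ring carbon para to C9 and meta to C7. One bond forms, C9-C11, and one breaks, O3-C8. The rest is bookkeeping on the drawn structures: C7-O3 rises to a double bond, C8-C4 rises to a double bond, and C4-C11 drops to a single bond. In the ring, C9-C7 and C9-C2 drop to single bonds, and C2-C10 gains double-bond character. On the right side, C9 holds one hydrogen and the allyl chain, attached through C11, with C8 as the alkene end.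

Turning to the cost, the forecaster reasoned that giving up the aromatic ring as the carbonyl develops would be the main expense. The forecaster judged the acetal group to be only weakly withdrawing, and it thought that the group would change the barrier slightly. The forecaster expected no bias from the unsubstituted allyl chain. The forecaster reasoned that the boat arrangement would pay extra through eclipsing and poorer overlap across the forming bond. The forecaster assumed that these two costs would set the barrier. The forecaster expected the carbon-oxygen bond to be stretched at the saddle point, and it expected the forming carbon-carbon bond to be somewhat longer. The forecaster thought that a boat would be a little looser than a chair. The forecaster judged that the transition state would be central, with making and breaking about equally advanced.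

Now the optimised structures, geometry first. Six of the eight labelled atoms form a ring at the saddle point, lying roughly as in the boat form of cyclohexane, and a bond that changes lies outside that ring.

The breaking bond starts from O3-C8 at 1.42 Å at the reactant end of the path and stands at O3-C8 at 2.20 Å at the transition state. The forecast of 1.97 Å for O3-C8 proved 0.23 Å too short.

On the forming side the optimised structures have C9-C11 at 1.56 Å at the product end of the path and C9-C11 at 2.27 Å at the transition state. The forecast of 2.25 Å for C9-C11 proved 0.02 Å too short, which counts as a hit.

Next comes how far each bond has travelled, and here by bond order is meant the Wiberg bond order in the IAO basis, by charge the IAO charge, at B3LYP-D3(BJ)/def2-SVP. The saddle point carries a bond order of 0.34 for C9-C11 at the transition state and a bond order of 0.25 for O3-C8. C9-C11 has covered 36% of the way to its product bond order, and O3-C8 has covered 74% of the way to its product bond order. Breaking thus runs ahead of making, and the two are less evenly advanced than the forecaster expected. On average the two forming and breaking bonds stand at 55% of their change in bond order, alongside a synchronicity of 0.66 at the transition state. The blind forecast that the transition state would be central holds: the transition state is central. At the transition state, O3-C8 is further along than C9-C11, and the path has a single stage.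

For the bonds drawn double on the product side, the saddle point has a bond order of 1.47 for C7-O3 at the transition state, a bond order of 1.54 for C8-C4 and a bond order of 1.58 for C2-C10. For those drawn single there, it has a bond order of 1.17 for C9-C7, a bond order of 1.43 for C4-C11 and a bond order of 1.27 for C9-C2.

Charges, each atom at both points. The oxygen that lets go carries -0.33 e on O3 at the reactant end of the path and -0.46 e on O3 at the transition state. Its partner in the breaking bond carries -0.04 e on C8 at the reactant end of the path and -0.16 e on C8 at the transition state. One carbon of the forming bond carries -0.21 e on C9 at the reactant end of the path and -0.16 e on C9 at the transition state. The other carries -0.29 e on C11 at the reactant end of the path and -0.20 e on C11 at the transition state.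

That leaves the energies. Here, unless something else is named, an energy here is an electronic energy with zero-point energy at ωB97M-V/def2-TZVP on geometries from B3LYP-D3(BJ)/def2-SVP in the gas phase and a barrier is counted from the minimum at the reactant end of the path. For the whole step the calculation has a reaction energy that comes to 8.9 kcal/mol between the minima at the two ends of the path, in electronic energy with zero-point energy at ωB97M-V/def2-TZVP//B3LYP-D3(BJ)/def2-SVP in the gas phase.

Two continuum media come next, one at a time. The barrier, counted from the reactant at its lowest located minimum, falls by 1.6 kcal/mol on the way from the gas phase into the SMD (solvation model based on density) continuum model of acetonitrile, at B3LYP-D3(BJ)/def2-SVP, in electronic energy. The barrier, counted from the reactant at its lowest located minimum, moves by 0.8 kcal/mol on the way from the gas phase into the SMD (solvation model based on density) continuum model of toluene, at B3LYP-D3(BJ)/def2-SVP, in electronic energy: the two values count as about the same.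

Now the height of the climb across the levels. The barrier in electronic energy with zero-point energy above the minimum at the reactant end of the path in the gas phase, always with the saddle point and the minima on both sides as optimised at B3LYP-D3(BJ)/def2-SVP, comes to 35.8 kcal/mol at B3LYP-D3(BJ)/def2-SVP, 33.5 kcal/mol at B3LYP-D3(BJ)/def2-TZVP, 40.8 kcal/mol at ωB97X-D/6-311+G(d,p), 44.3 kcal/mol at ωB97X-D/def2-SVP and 42.7 kcal/mol at ωB97M-V/def2-TZVP. The blind forecast of 36.0 kcal/mol for the barrier in electronic energy with zero-point energy above the minimum at the reactant end of the path at ωB97M-V/def2-TZVP//B3LYP-D3(BJ)/def2-SVP in the gas phase proved 6.7 kcal/mol too low.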